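`C[Si](C)(C)O[C:9]1=[CH:7][C@@H:6](C)[S:5](=O)(=O)[CH2:4]1>>C[Si](C)(C)O[C:9](/[CH:7]=[CH:6]/C)=[CH2:4].O=[S:5]=O`

`C[C@H:6]1[CH:7]=[C:9](c2ccccc2F)[CH2:4][S:5]1(=O)=O>>C/[CH:6]=[CH:7]/[C:9](c1ccccc1F)=[CH2:4].O=[S:5]=O`

The two reactions drawn here belong to one class: read from left to right, each is a cheletropic loss of sulfur dioxide from a 3-sulfolene to a diene.

Both the trimethylsiloxy member and the 2-fluorophenyl member start from the same five-membered ring, whose atoms run S5, C4, C9, C7, C6 and back to S5. S5 carries two doubly bonded oxygen atoms, C4 is a methylene carbon, C6 bears one methyl group and one hydrogen, and a double bond joins C7 to C9. In each reaction, C6-S5 breaks and C4-S5 breaks, which releases S5 from the ring. The carbon chain left behind reorganises its bonding: C6-C7 rises to a double bond, C9-C4 rises to a double bond, and C7-C9 drops to a single bond.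

The one group that is changed stands on C9. In the trimethylsiloxy member, C9 carries an oxygen atom, and that oxygen carries a silicon atom with three methyl groups. In the 2-fluorophenyl member, C9 is bonded directly to a carbon of a benzene ring, and the fluorine stands on the ring carbon next to that point of attachment. C9 has no bond to S5; it is bonded directly to C4, which carries one of the two breaking bonds, and it is an end of both C7-C9 and C9-C4.

Each reaction gives two products. One is sulfur dioxide, made up of S5 and its two oxygen atoms. The other is an open-chain diene with double bonds C9-C4 and C6-C7, the methyl group on C6 and the changed group on C9.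

Electronic energy and the gas phase apply to every barrier here; no lower barrier is named where the two lie within 1.0 kcal/mol; the energies at both levels rest on the geometries optimised at B3LYP-D3(BJ)/def2-SVP; both members' barriers are counted from the reactant at its lowest located minimum.

For the trimethylsiloxy member the barrier at M06-2X/def2-TZVP is 27.6 kcal/mol, for the 2-fluorophenyl member it is 30.8 kcal/mol; the trimethylsiloxy member's is the lower by 3.2 kcal/mol.

The trimethylsiloxy member's barrier stands at 29.4 kcal/mol and the 2-fluorophenyl member's at 32.6 kcal/mol at ωB97M-V/def2-TZVP; the gap is 3.2 kcal/mol, and the lower barrier is the trimethylsiloxy member's.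

The change from M06-2X/def2-TZVP to ωB97M-V/def2-TZVP moves the trimethylsiloxy member's barrier by +1.8 kcal/mol and the 2-fluorophenyl member's by +1.8 kcal/mol: taken as the 2-fluorophenyl member's barrier less the trimethylsiloxy member's, the gap is +3.2 kcal/mol before the change and after, the same to the tenth.

Across 438 counted pairs of 294 reactions in this class, a gap moves by 0.2 kcal/mol in the median where a barrier moves by 2.1 kcal/mol (sizes alone), and by 0.4 kcal/mol or less in eight pairs of ten; where the gap is called at M06-2X/def2-TZVP, in 280 pairs, the order holds at ωB97M-V/def2-TZVP in 267, turns in none and is too close to call in 13; this pair is among those counted.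

Where a further pair of the class comes in, the gap at ωB97M-V/def2-TZVP is estimated as the gap at M06-2X/def2-TZVP, plus or minus 0.4 kcal/mol in eight cases of ten; a barrier by itself moves by 2.1 kcal/mol in the median, at least twice as far as a gap (0.2 kcal/mol); what is counted is what the change of level does to a pair's gap, not the error of either level.

With 0.0 kcal/mol, the move of this pair's gap lies within the allowance of 0.4 kcal/mol; the trimethylsiloxy member has the lower barrier at M06-2X/def2-TZVP and at ωB97M-V/def2-TZVP alike: the order holds.

How often such an estimate holds was counted on some computed cases of the class; for further cases it may hold less often.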